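`C[C:8]#[N+:9][S-:4].CC[C:6](C1CC1)=[O:1]>>CC[C@@:6]1(C2CC2)[S:4][N:9]=[C:8](C)[O:1]1`

`N#CC[C:8]#[N+:9][S-:4].CC[C:6](C1CC1)=[O:1]>>CC[C@@:6]1(C2CC2)[S:4][N:9]=[C:8](CC#N)[O:1]1`

The two reactions shown share their class: either one, taken from left to right as drawn, is a 1,3-dipolar cycloaddition of a nitrile sulfide to a carbonyl group.

The single change between the two reactions is the group on C8: a methyl group in the methyl member, a cyanomethyl group in the cyanomethyl member. On the left-hand side of each reaction stand two separate molecules: a nitrile sulfide, with a formal positive charge on N9 and a formal negative charge on S4, and the ketone, whose carbonyl group consists of C6 and O1. The right-hand side of each reaction is one molecule with no formal charges. It contains a five-membered ring of one oxygen, one sulfur, one nitrogen and two carbon atoms. In both members two bonds form, C8-O1 and S4-C6, and none breaks. C8-N9, drawn triple on the left, is drawn double on the right, and O1-C6 drops to a single bond. On both sides the changed group is bonded directly to C8, an atom whose bonds change; on the right-hand side it stands outside the ring. The cyanomethyl group is joined to C8 through its methylene carbon, and its cyano group stands on that methylene, one atom further off.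

The structures of reactants and products were optimised once, at B3LYP-D3(BJ)/def2-SVP, and their harmonic frequencies come from that level too; both reaction energies are defined alike: the difference between the separate, relaxed molecules of the two sides, with the left-hand side subtracted; two reaction energies within 1.0 kcal/mol of each other are too close to call; otherwise the more negative one is named as the lower; the four reaction energies are computed at B3LYP-D3(BJ)/def2-SVP for the gas phase; the conditions behind a free energy are an ideal gas at 1 atm for each molecule, and 298.15 K; a product that is one molecule has less free motion than the two reactants had, and only the free energy counts that loss of entropy.

In electronic energy, -29.2 kcal/mol is computed as the reaction energy of the methyl member, -35.4 kcal/mol as that of the cyanomethyl member, so that the cyanomethyl member lies 6.2 kcal/mol lower.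

For the reaction energy in free energy the calculation returns -12.6 kcal/mol for the methyl member and -17.7 kcal/mol for the cyanomethyl member; the cyanomethyl member's reaction energy is the lower of the two, by 5.1 kcal/mol.

The difference, the cyanomethyl member's reaction energy less the methyl member's, is what a formal exchange would cost or give: the cyanomethyl member's reaction forwards together with the methyl member's backwards.

Between electronic energy and free energy the shifts in reaction energy are +16.6 kcal/mol for the methyl member, +17.7 kcal/mol for the cyanomethyl member; the difference between the two changes by 1.1 kcal/mol, from -6.2 kcal/mol to -5.1 kcal/mol.

For this class the count runs over 38 pairs, which draw on 36 reactions: by size, reaction energies shift by 16.7 kcal/mol in the median and differences change by 0.9 kcal/mol; eight in ten differences change by no more than 1.1 kcal/mol; for the 31 pairs that can be ranked in electronic energy, the ranking in free energy is the same in 30, reversed in none and too close to call in 1; this pair is part of that count.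

For one more pair from the class, carry the difference in electronic energy over unchanged; eight times out of ten the difference in free energy lies within 1.1 kcal/mol of that; in 30 of the 31 ranked pairs the lower member stays the same; one reaction energy alone shifts by 16.7 kcal/mol in the median, at least double the 0.9 kcal/mol of a difference; what is measured is the change of the kind of energy, not the error of the harmonic treatment.

The rule, applied to this pair, misses by 1.1 kcal/mol, within the 1.1 kcal/mol allowed; in electronic energy as in free energy, the lower reaction energy belongs to the cyanomethyl member.

How often such an estimate holds was counted on some computed cases of the class; for further cases it may hold less often.

The electronic reaction energies are better taken from ωB97M-V/def2-TZVP, which on the same geometries gives -35.9 kcal/mol for the methyl member and -42.8 kcal/mol for the cyanomethyl member.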